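Question: from the structures alone, how high is the barrier for the change of `CCN=C=C1CO1` into `CC[C@@]1(C#N)CO1`, and what does the saddle point look like?

The forecaster could see the two drawn structures, the list of bonds that change, the level and the medium. It could see no number of the calculation. With labels, the step is `C1O[C:5]1=[C:2]=[N:8][CH2:4][CH3:9]>>C1O[C@@:5]1([C:2]#[N:8])[CH2:9][CH3:4]`. In the reactant an ethyl group hangs on N8 through C4, and C9 is its methyl carbon, which bears H9. N8 is doubly bonded to C2, and C2 is doubly bonded to C5, a carbon of the three-membered ring with oxygen. In the product C5 carries a cyano group made of C2 and N8, and the ethyl group is attached to C5 through C9. Four bonds are therefore at stake. C9-H9 breaks and C4-N8 breaks. C4-H9 forms and C9-C5 forms. The reacting atoms C5, C2, N8, C4, H9 and C9 make a ring of six atoms at the transition state.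

The forecaster reasoned that the product side should be much more stable, since a nitrile would replace the cumulated unit. It reasoned that the step would be costly all the same, since several sigma bonds would have to reorganise at once around a ring that includes a hydrogen. The forecaster thought that cleavage of the alkyl-nitrogen bond would add to the cost, and that the barrier should exceed that of a simple hydrogen shift. The forecaster pictured the hydrogen transfer as roughly evenly divided between its two carbons, so it expected C9-H9 to be clearly stretched. It expected C9-C5 to be still long, since the forecaster thought that the carbon-carbon bond would form late relative to the hydrogen motion. The forecaster judged that the bond orders would be intermediate, so it guessed a central transition state.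

Now the geometry. The calculation gives C9-H9 measuring 1.09 Å in the reactant as the data set optimised it and C4-N8 measuring 1.46 Å. At the saddle point the calculation gives 1.27 Å for C9-H9 and 2.13 Å for C4-N8 and 1.41 Å for C4-H9 and 2.32 Å for C9-C5 at the transition state. The mode that belongs to it has a single imaginary frequency of 1187i cm-1. For the two new bonds the calculation gives C4-H9 measuring 1.09 Å in the product as the data set optimised it and C9-C5 measuring 1.51 Å.

How far has each bond changed at the saddle point? For what follows, the bond orders are of Wiberg's kind, in the IAO basis and the charges are IAO charges, at B3LYP-D3(BJ)/def2-SVP on the data set's geometries. On the two breaking bonds: C9-H9 has made 45% of its change in bond order at the transition state, and C4-N8 has made 69% of its change in bond order. On the two forming bonds: C4-H9 has made 38% of its change in bond order, and C9-C5 has made 27% of its change in bond order. Among the four, C4-N8 is further along than C9-C5 at the transition state. Over the whole set, on average the four forming and breaking bonds stand at 45% of their change in bond order at the transition state. The two bonds of the cumulated unit appear in the calculation as C2-N8 with a bond order of 2.47 and C5-C2 with a bond order of 1.35.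

How high is the saddle point? For the energies, the level is ωB97X-D3/def2-TZVP in the gas phase and the energies are given in electronic energy, unless something else is named; a barrier is counted from the reactant as the data set optimised it. The data set of Grambow, Pattanaik and Green gives the geometries and the energies at ωB97X-D3/def2-TZVP; ours, on these geometries, are the bond orders, the charges and any energy named at B3LYP-D3(BJ)/def2-SVP; for the saddle point the set checked that the motion of the imaginary mode fits the bonds that change, and it reports no path followed down from it. The data set lists this step in the opposite direction: the side told here as the reactant is the one that it lists as the product, and the barrier told here is counted from the data set's own energies of the saddle point and of that side. The calculation gives a 68.7 kcal/mol barrier in electronic energy at ωB97X-D3/def2-TZVP in the gas phase (above the reactant as the data set optimised it). For the balance of the two sides it gives a reaction energy in electronic energy at ωB97X-D3/def2-TZVP in the gas phase (between the two sides as the data set optimised them) that comes to -45.0 kcal/mol. For the way back it gives a reverse barrier in electronic energy at ωB97X-D3/def2-TZVP in the gas phase (above the product as the data set optimised it) that comes to 113.8 kcal/mol.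

The verdicts come item by item. On the barrier: the blind forecast of 38.0 kcal/mol for the barrier in electronic energy at ωB97X-D3/def2-TZVP in the gas phase (above the reactant as the data set optimised it) lies 30.7 kcal/mol under the calculated value. On the breaking bond to hydrogen: the blind forecast of 1.35 Å for C9-H9 at the transition state is 0.08 Å longer than the calculated value and counts as a hit. On the new carbon-carbon bond: the forecast of 2.20 Å for C9-C5 is 0.12 Å shorter than the calculated value and counts as a hit. On the position of the transition state: the blind forecast that the transition state would be central holds: the transition state is central.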